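`CC[N:2]=[N+:7]=[N-:9].c1cncc(C[C:8]#[CH:6])c1>>CC[n:2]1[n:7][n:9][cH:6][c:8]1Cc1cccnc1`

`CC[N:2]=[N+:7]=[N-:9].COC(=O)CC[C:8]#[CH:6]>>CC[n:2]1[n:7][n:9][cH:6][c:8]1CCC(=O)OC`

Each of the two reactions drawn here, read from left to right, is a 1,3-dipolar cycloaddition of an azide to an alkyne.

What stays the same in both reactions is the azide and the way the alkyne is built. The azide is ethyl azide, a chain of three nitrogens, N2, N7 and N9, with the ethyl group on N2; N7 carries the formal positive charge and N9 the formal negative charge. Each alkyne is terminal: C6 carries a hydrogen, and C8 carries a methylene group. Two bonds form in both reactions, N2-C8 and N9-C6. As drawn, nothing breaks: the triple bond C8-C6 and the azide's N2-N7 and N7-N9 bonds all end up as bonds of the new ring. The one change is the group on that methylene. In the 3-pyridyl member it is a 3-pyridyl ring; in the (methoxycarbonyl)methyl member it is a second methylene carrying a methyl ester. C8 gains a bond, the methylene stands next to C8, and the changed group sits on the methylene, one atom further off. Each product is a triazole, a ring of five atoms running N2, N7, N9, C6, C8, with the ethyl group on N2, a hydrogen on C6, and the methylene with its group on C8.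

A gap is called only where it is larger than 1.0 kcal/mol; all barriers here are electronic energies in the gas phase; each structure is the one optimised at B3LYP-D3(BJ)/def2-SVP, whatever the level of its energy; the zero of both barriers is the separated molecules.

The 3-pyridyl member's barrier stands at 19.4 kcal/mol and the (methoxycarbonyl)methyl member's at 22.1 kcal/mol at M06-2X/def2-TZVP; the 3-pyridyl member's is the lower by 2.7 kcal/mol.

At ωB97M-V/def2-TZVP the barrier is 16.6 kcal/mol for the 3-pyridyl member and 19.2 kcal/mol for the (methoxycarbonyl)methyl member; between the two lies a gap of 2.6 kcal/mol, the 3-pyridyl member being the lower.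

With the change of level the 3-pyridyl member's barrier moves by -2.8 kcal/mol and the (methoxycarbonyl)methyl member's by -2.9 kcal/mol; the gap, the (methoxycarbonyl)methyl member's barrier less the 3-pyridyl member's, goes from +2.7 kcal/mol to +2.6 kcal/mol: a move of 0.1 kcal/mol.

Over 420 counted pairs, made of 327 reactions of this class, a single barrier moves by a median of 2.6 kcal/mol, the gap of a pair by a median of 0.1 kcal/mol, signs left aside; eight of ten gaps stay within 0.3 kcal/mol; of the 229 pairs whose gap is called at M06-2X/def2-TZVP, the order at ωB97M-V/def2-TZVP is the same in 217, the reverse in none and too close to call in 12; this pair is one of those counted.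

If a further pair of this class is in question, the gap at ωB97M-V/def2-TZVP is estimated as the gap at M06-2X/def2-TZVP, plus or minus 0.3 kcal/mol in eight cases of ten; a single barrier is another matter: its median move, 2.6 kcal/mol, is at least twice the gap's, 0.1 kcal/mol; the 0.3 kcal/mol comes from the spread of the gaps' moves and says nothing of the error of either level.

Worked on this pair: a move of 0.1 kcal/mol, within the allowance of 0.3 kcal/mol; the order of the two holds, with the 3-pyridyl member the lower at M06-2X/def2-TZVP as at ωB97M-V/def2-TZVP.

How often such an estimate holds was counted on some computed cases of the class; for further cases it may hold less often.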